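Start with what is drawn. The acid `C[C:4](O)=[O:1]` has a carbonyl carbon, C4, that bears a methyl group and a hydroxyl group and is doubly bonded to O1. Its partner `[H]/[N:5]=[C:3](/C)N` has a carbon, C3, that bears a methyl group and an amino group and is doubly bonded to N5, and N5 carries one hydrogen. In the product `C[C@@:4]1(O)[O:1][C@:3](C)(N)[NH:5]1` these four atoms make up a ring of four. C4-N5 forms and O1-C3 forms. C4-O1 drops to a single bond, and C3-N5 drops to a single bond. No bond is cut outright.

What would one expect from the drawing alone? The forecaster reasoned that the amino group on C3 pushes electron density onto N5 and makes its lone pair the natural attacker. It thought that C4 is the electrophilic site, somewhat blunted by its hydroxyl group. The lone pair of N5 should therefore reach for C4 at the outset, and charge should pile up on O1. The forecaster expected O1 to turn back onto C3 only once it had become alkoxide-like, so that the path would run in two stages through its single transition state. The forecaster argued that a small ring bought with two pi bonds should be costly, so the transition state should lie late. For an uncatalysed addition to a blunted carbonyl it expected a high barrier.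

Now to the path itself, and two conventions are needed to walk it. For the energies, the level is B3LYP-D3(BJ)/def2-SVP in the gas phase and the energies are given in electronic energy, unless something else is named; a barrier is counted from the complex of the two partners. For the bonds, bond orders are Wiberg bond orders in the IAO basis and charges are IAO charges.

Near the reactant end the thing to look at is how far apart the two pairs of atoms stand: 4% into the stretch of the path in which the bonds change, the electronic energy at B3LYP-D3(BJ)/def2-SVP in the gas phase stands at 16.0 kcal/mol above the complex of the two partners; C4-N5 is 2.19 Å long (bond order 0.12), O1-C3 is 2.54 Å long (0.01).

Next comes the top of the climb. The calculation gives a barrier of 43.1 kcal/mol in electronic energy above the complex of the two partners at B3LYP-D3(BJ)/def2-SVP in the gas phase. On the same geometries it gives a barrier of 41.2 kcal/mol in electronic energy above the complex of the two partners at ωB97M-V/def2-TZVP//B3LYP-D3(BJ)/def2-SVP in the gas phase. On the height, the blind forecast of 35.0 kcal/mol for the barrier in electronic energy above the complex of the two partners at B3LYP-D3(BJ)/def2-SVP in the gas phase came out 8.1 kcal/mol too low.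

Where on the path does that summit sit? On this question, the blind forecast that the transition state would be late does not hold: judged by how far the bond changes have come, the transition state is central.

Beyond the summit the contact to watch is the one between the oxygen and the amidine carbon, beside the carbon-nitrogen contact. The calculation shows that 77% into the stretch of the path in which the bonds change, the electronic energy at B3LYP-D3(BJ)/def2-SVP in the gas phase stands at 35.2 kcal/mol above the complex of the two partners; C4-N5 is 1.49 Å long (bond order 0.91), O1-C3 is 1.83 Å long (0.57).

Do the two new bonds come one after the other? On the sequence, the blind forecast that C4-N5 would change before O1-C3 along the path holds: along the path C4-N5 changes before O1-C3.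

What remains is how the whole change is spread along the path. On that, the forecast that the path would run in two stages does not hold: along the path the bonds change in one stage.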